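`c1(ccccc1)-c1c[n:5]([C@H:1]2[C@H:4]([OH:7])[C@@H:9]([OH:6])[C@H:10]([OH:11])[C@@H:2]([CH2:8]OS(=O)(=O)O)[O:3]2)nn1`

The molecule is a chain of rings: a tetrahydropyran ring is bonded through C1-N5 to a triazole ring, and the triazole carries a phenyl ring on one of its carbons. Drawn out, it reads `c1(ccccc1)-c1c[n:5]([C@H:1]2[C@H:4]([OH:7])[C@@H:9]([OH:6])[C@H:10]([OH:11])[C@@H:2]([CH2:8]OS(=O)(=O)O)[O:3]2)nn1`. The moving part is the tetrahydropyran ring, C2-C10-C9-C4-C1-O3, which bears a sulfate arm through C8 on C2 and hydroxyl groups through O11, O6 and O7 on C10, C9 and C4. No bond forms or breaks: this is a tetrahydropyran ring passing out of its chair. The substituents ride along as the ring moves. The source of both energies and geometries is OrbMol v2, a neural network potential. The chair is the one in which C8 on C2 is equatorial, O11 on C10 is equatorial, O6 on C9 is equatorial, O7 on C4 is equatorial and N5 on C1 is equatorial. The two minima are a chair and a boat-like form.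

The forecaster judged that this starting form had no crowding to relieve, and that leaving it offered little reward. It reasoned that O7, O6 and O11 formed a cooperative chain of weak hydrogen bonds around the rim, which distortion would stretch or break. It placed the barrier somewhat above that of an ordinary ring of this size, as the path crossed a half-chair-like geometry with eclipsing along C9-C10 or C4-C9, although O3, carrying no hydrogens, eased some torsional strain. It also saw the aryl triazole on C1 and the sulfated arm on C2 swinging toward pseudoaxial or flagpole-like positions, and favoured a twist that kept them apart. The end twist-boat, in its view, paid for torsional strain and partially axial groups. Against that cost it set new gas-phase contacts from the acidic sulfate proton and sulfate oxygens to O11 or O3, along with a small gain as N5 turned pseudoaxial. It concluded that these gains offset only part of the cost, leaving the step uphill.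

The potential imitates ωB97M-V/def2-TZVPD. In the chair the total pucker of the ring is 0.57 Å, at the saddle point 0.54 Å, in the boat-like form 0.72 Å. The zero is the starting minimum, with gas-phase electronic energy. The computation finds a climb of 4.7 kcal/mol to the saddle point. A single initial conformer lies behind the barrier. The guess of 11.0 kcal/mol for the barrier turned out 6.3 kcal/mol too high. The step ends 1.5 kcal/mol above its start, which leaves a return barrier of 3.2 kcal/mol. For end minus start the forecast stood at 6.0 kcal/mol, 4.5 kcal/mol too high. This is the first leg of a ring inversion; the way on to the other chair was not computed.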